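`CCC=[C:1]=[O:3].CC(C)(C)[CH:4]=[C:8]=O`

The bonds to make and to give up run between the labelled atoms C1, O3, C4 and C8 of `CCC=[C:1]=[O:3].CC(C)(C)[CH:4]=[C:8]=O>>CC/C=[C:1]1\[O:3][C:8](=O)[C@H:4]1C(C)(C)C`. As drawn, from left to right, this step is a [2+2] cycloaddition of two ketenes to a 4-alkylidene beta-lactone (the diketene type).

Two new single bonds are needed. C4-C1 forms between the substituted end of one ketene and the central carbon of the other. C8-O3 forms between the central carbon of the second ketene and the oxygen of the first. Two double bonds give way to them: C4-C8 drops to a single bond, and C1-O3 drops to a single bond.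

The molecule `CCC=[C:1]=[O:3]` is ethylketene. C1 is its central carbon, double-bonded to O3 on one side and, on the other, to a carbon that carries one hydrogen and an ethyl group. The molecule `CC(C)(C)[CH:4]=[C:8]=O` is tert-butylketene. C8 is its central carbon, double-bonded to an unlabelled oxygen and to C4, and C4 carries one hydrogen and the tert-butyl group. The double bond from C1 to the ethyl-bearing carbon stands on both sides of the arrow, and so does the double bond from C8 to its unlabelled oxygen.

What is new in `CC/C=[C:1]1\[O:3][C:8](=O)[C@H:4]1C(C)(C)C` is a four-membered ring of C1, O3, C8 and C4. O3 now bridges C1 and C8. C1 keeps its double bond, which now lies outside the ring, and C8 is a ring carbonyl carbon. C4 bears its hydrogen, the tert-butyl group and the two ring carbons, and it is drawn as a stereocentre.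

Barriers from the separated molecules, in electronic energy, in the gas phase, on geometries optimised at B3LYP-D3(BJ)/def2-SVP. Between B3LYP/def2-SVP and B3LYP-D3(BJ)/def2-SVP this step's barrier moves by -6.9 kcal/mol: from 24.7 kcal/mol to 17.8 kcal/mol. The 266 steps of its class computed alike show -6.1 kcal/mol in the median for that change, eight of ten between -7.6 kcal/mol and -4.8 kcal/mol: this step lies inside that span. Add the class's median to a barrier at B3LYP/def2-SVP: in eight of ten or more of these steps the sum lay within 1.5 kcal/mol of the barrier at B3LYP-D3(BJ)/def2-SVP; on a next step of the class allow for as much. Tried on this step: 18.6 kcal/mol expected, 17.8 kcal/mol found at B3LYP-D3(BJ)/def2-SVP: off by 0.8 kcal/mol, inside the allowance.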